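`C[C:3]#[N+:9][O-:5].CO/[CH:2]=[CH:7]/[N+](=O)[O-]>>CO[C@H:2]1[O:5][N:9]=[C:3](C)[C@@H:7]1[N+](=O)[O-]`

`C[C:3]#[N+:9][O-:5].O=[N+]([O-])/[CH:7]=[CH:2]/C1CC1>>C[C:3]1=[N:9][O:5][C@@H:2](C2CC2)[C@@H:7]1[N+](=O)[O-]`

The pair shown is made of two reactions of a single class: each time, from left to right as drawn, a 1,3-dipolar cycloaddition of a nitrile oxide to an alkene.

Both reactions start from the same nitrile oxide: a methyl group on C3, then the chain C3, N9, O5, with a positive charge on N9 and a negative charge on O5. Its partner in each case is an alkene with a double bond between C2 and C7 and a nitro group on C7. These two molecules make up the left-hand side of the methoxy member and of the cyclopropyl member. The right-hand side of each is a single molecule with a ring of five atoms: C2, O5, N9, C3 and C7. Two bonds form, the same two in both reactions: C3-C7 and O5-C2. C7-C2 drops to a single bond. C3-N9 is drawn as a triple bond on the left and as a double bond on the right, and the drawn charges on N9 and O5 are gone. One group is changed. The methoxy member has a methoxy group on C2, attached through its oxygen; the cyclopropyl member has a cyclopropyl group on C2, attached through a ring carbon. On the left, this group stands on an alkene carbon. On the right, it stands on the ring carbon bonded to O5 and C7. On both sides, then, it is directly on an atom whose bonds change.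

A reaction energy is, for both members, the difference between the separate, relaxed molecules of the two sides, left-hand side subtracted from right-hand side; structures are not part of the comparison: reactants and products are those of B3LYP-D3(BJ)/def2-SVP, and so are the harmonic frequencies; which member has the lower, that is the more negative, reaction energy is said only for differences above 1.0 kcal/mol; the level B3LYP-D3(BJ)/def2-SVP and the gas phase are common to the four reaction energies; each free energy is that of ideal gases at 1 atm and 298.15 K; where two molecules become one, the free motion of two is traded for vibration in one, and the entropy so lost puts the reaction energy in free energy above the electronic one.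

Taken in electronic energy, the reaction energy is -40.5 kcal/mol in the methoxy member's case and -39.6 kcal/mol in the cyclopropyl member's; with a difference of 0.9 kcal/mol no lower member is named.

The methoxy member has a reaction energy of -24.9 kcal/mol in free energy, the cyclopropyl member one of -23.5 kcal/mol, so that the methoxy member lies 1.4 kcal/mol lower.

Subtracting the methoxy member's reaction energy from the cyclopropyl member's gives the energy of a formal exchange: the cyclopropyl member's reaction forwards, the methoxy member's backwards.

The step from electronic energy to free energy changes the reaction energy of the methoxy member by +15.6 kcal/mol and that of the cyclopropyl member by +16.1 kcal/mol: the difference goes from +0.9 kcal/mol to +1.4 kcal/mol, a change of 0.5 kcal/mol.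

In this class, where 865 pairs of 961 reactions are counted, a pair's difference changes by a median of 0.5 kcal/mol, against 17.2 kcal/mol for a reaction energy alone, both as sizes; in eight pairs out of ten the change is 1.0 kcal/mol or less; 624 pairs can be ranked in electronic energy, and in free energy the ranking is unchanged in 553, reversed in none and lost, as too close, in 71; the pairs counted for the class include this pair.

On a further pair from this class, carry the difference in electronic energy over unchanged; eight times out of ten the difference in free energy lies within 1.0 kcal/mol of that; in 553 of the 624 ranked pairs the lower member stays the same; one reaction energy alone shifts by 17.2 kcal/mol in the median, at least double the 0.5 kcal/mol of a difference; the accuracy of the harmonic treatment is not what these counts test.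

Carried over unchanged, this pair's difference would be off by 0.5 kcal/mol, within the 1.0 kcal/mol allowed; and a ranking is possible in free energy (the methoxy member lower) but not in electronic energy.

How often such an estimate holds was counted on some computed cases of the class; for further cases it may hold less often.

With the geometries unchanged, a better level, ωB97M-V/def2-TZVP, gives electronic reaction energies of -47.9 kcal/mol for the methoxy member and -45.9 kcal/mol for the cyclopropyl member. By those values the methoxy member has the lower reaction energy.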